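In `Br[C@H:2]1[CH:7]=[CH:5][CH2:9]1>>Br/[CH:2]=[CH:7]\[CH:5]=[CH2:9]`, C2-C9 breaks, C7-C5 drops to a single bond, C2-C7 rises to a double bond, and C5-C9 rises to a double bond. The step drawn here, read from left to right, is an electrocyclic ring opening of a cyclobutene. What do you have on the left? A cyclobutene with a ring of four carbons, running C2, C7, C5, C9 and back to C2. Its one double bond lies between C7 and C5, and each of these two carbons carries one hydrogen. The other two ring carbons are saturated. C2 carries the bromine and one hydrogen, and it is drawn as a stereocentre. C9 is a methylene carbon with two hydrogens. Where does the breaking bond sit? Look at the ring again: C2-C9 joins the two saturated carbons, so the bond that is lost links the carbon with the bromine to the methylene carbon. Does any atom come or go? No. Both sides hold four carbons, five hydrogens and one bromine, and the carbon-bromine bond stays in place on C2. What do you have on the right? With the ring gone, you are looking at an open chain of four carbons with two double bonds, C2-C7 and C5-C9, joined through C7-C5. C2 now bears the bromine, one hydrogen and a double bond, and C9 has become a methylene end of the chain. The stereocentre is gone, and C2-C7 is drawn with the bromine and C5 on the same side. Both barriers are electronic energies in the gas phase, counted from the reactant at its lowest located minimum, on geometries from B3LYP-D3(BJ)/def2-SVP. This step's barrier reads 44.9 kcal/mol at B3LYP/def2-SVP and 44.2 kcal/mol at B3LYP-D3(BJ)/def2-SVP, a move by -0.7 kcal/mol. Over 208 steps of the class, computed alike, that change has a median of -0.7 kcal/mol; its middle eight tenths run from -1.0 kcal/mol to +0.1 kcal/mol: this step lies inside that span. A next step of this class computed alike: its barrier at B3LYP/def2-SVP plus the class's median, give or take 0.8 kcal/mol, is what to expect at B3LYP-D3(BJ)/def2-SVP: it held in eight of ten or more of these steps. On this step itself 44.9 kcal/mol with the median added gives 44.2 kcal/mol, 0.0 kcal/mol from the 44.2 kcal/mol at B3LYP-D3(BJ)/def2-SVP: within that allowance.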